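Start with what you can read off the drawing, and ask what sits on each reacting atom: `C[C:8](=[O:3])[C@@H:6](c1ccco1)[SiH:5](C)C>>C/[C:8]([O:3][SiH:5](C)C)=[CH:6]\c1ccco1`. Look at C6 on the left. It carries a hydrogen, a furan ring, the silicon Si5 and the carbonyl carbon C8, four different neighbours in all. What sits on C8? A methyl group, the double bond to O3, and C6. And on Si5? Two methyl groups, a hydrogen, and C6. The step drawn here, read from left to right, is a 1,3-shift of a silyl group from carbon to oxygen.

Now read the two sides as molecules. The left-hand molecule, `CC(=O)[C@@H](c1ccco1)[SiH](C)C`, is a ketone: the carbonyl group has a methyl group on one side and, on the other, a carbon that holds both the furan ring and the dimethylsilyl group. What does that furan ring look like? It has five atoms, four carbons and one oxygen, and its link to the chain starts at a carbon next to the ring oxygen.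

Which bonds have to change? Follow the labels. Si5 starts on C6 and ends on O3, so the Si5-O3 bond forms and the Si5-C6 bond breaks. That makes one bond formed and one broken. Two further bonds change their order: C6-C8 rises to a double bond, and C8-O3 drops to a single bond.

What stays where it is? The two methyl groups and the hydrogen on Si5 travel with the silicon. The methyl group on C8 stays on C8, and the hydrogen and the furan ring stay on C6.

Now count neighbours on the right-hand molecule, `C/[C:8](=[CH:6]\c1ccco1)[O:3][SiH:5](C)C`. C6 has three: the hydrogen, the furan ring and C8. C8 also has three, namely the methyl group, C6 and O3. O3 has gone from one neighbour to two, C8 and Si5. Si5 still has four, with O3 in the place that C6 held. The furan ring now stands on one end of the C6-C8 double bond, and the methyl group and O3 stand on the other end.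

Energies are electronic, at B3LYP-D3(BJ)/def2-SVP in the gas phase, counted from the minimum at the reactant end of the path; how far a bond has come means the share made of its change in Wiberg bond order between the path's two ends. The barrier comes to 29.2 kcal/mol, the reaction energy to -10.1 kcal/mol. The saddle point has Si5-O3 at 1.98 Å (bond order 0.41) and Si5-C6 at 2.29 Å (bond order 0.36). At the saddle point the two forming and breaking bonds have come 54% of their way on the mean; its class, 136 steps computed alike, has a median of 54%, with eight of ten from 52% to 55%: this step lies at that median. Halved at the median of their reaction energies, -7.9 kcal/mol, these steps show a median of 53% at the saddle points of the more downhill half and of 54% in the other half: within a point of each other: in this class the two halves do not part; this step is of the more downhill half. Its class beside two others computed alike, in the order of their median reaction energies; each gives that median and the median of how far the bonds have come at the saddle points: 58 steps of the kind a 1,3-dipolar cycloaddition of an azomethine imine to an alkyne: -58.4 kcal/mol, 24%; 44 steps of the kind an uncatalysed four-centre hydrosilylation of an imine: -28.9 kcal/mol, 46%; this step's own class, 136 steps: -7.9 kcal/mol, 54%. On a next step of this step's class allow for 2 points to either side of the class's median: eight of ten or more of its steps lie within that.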